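Let us begin with what the forecaster could see: the drawn structures, the bonds that change, the level and the medium. It could see no energy, no length and no charge. We write the same step across the top of the board: `[BH3-:4][NH3+:3].C[C:5](c1cccc(OC(F)(F)F)c1)=[O:7]>>[BH2:4][NH2:3].C[C@@H:5](c1cccc(OC(F)(F)F)c1)[OH:7]`

The step drawn here, read from left to right, is a transfer of two hydrogens from an amine borane to a carbonyl group. Partner A is `[BH3-:4][NH3+:3]`, which bears B4, N3, H4 and H3, and partner B is `C[C:5](=[O:7])c1cccc(OC(F)(F)F)c1`, which bears C5 and O7.

Let us read the drawing slowly. In partner A, B4 is bonded to N3, B4 carries H4, and N3 carries H3. In partner B, C5 carries a methyl group and an aryl ring, and it is double-bonded to O7. The ring bears a trifluoromethoxy group meta to C5. Two bonds break, B4-H4 and H3-N3, and two form, H4-C5 and H3-O7. C5-O7 drops to a single bond.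

Now we follow the forecaster through its reasoning. The forecaster reasoned that the boron-hydrogen bond would be the weak, polarised donor. It reasoned that the main cost of reorganisation would lie in moving H4 towards C5. The forecaster argued that the meta trifluoromethoxy group would draw electron density from the ring and from C5, and that this would lower the barrier somewhat. The proton on N3 was thought to be weakly acidic until negative charge had built on O7. The forecaster expected H3 to stay close to N3 and the H3-O7 distance to remain long. It expected B4-H4 to be noticeably stretched. The forecaster concluded that the transition state would be central.

With all of that on the board, we turn to the calculation and ask what the barrier is. Barriers are counted from the complex of the two partners; unless something else is named they are given in electronic energy, in the gas phase, at ωB97M-V/def2-TZVP//B3LYP-D3(BJ)/def2-SVP. The calculation gives a 17.6 kcal/mol barrier in electronic energy above the complex of the two partners at ωB97M-V/def2-TZVP//B3LYP-D3(BJ)/def2-SVP in the gas phase. The blind forecast of 23.0 kcal/mol for the barrier in electronic energy above the complex of the two partners at ωB97M-V/def2-TZVP//B3LYP-D3(BJ)/def2-SVP in the gas phase was 5.4 kcal/mol too high.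

We then look across to the other end of the path, with a reaction energy of -14.6 kcal/mol in electronic energy between the minima at the two ends of the path at ωB97M-V/def2-TZVP//B3LYP-D3(BJ)/def2-SVP in the gas phase. The path runs in one stage.

Next we take the geometry, beginning on the boron side, where the path opens with B4-H4 measuring 1.23 Å at the reactant end of the path. Moving along the path we come to B4-H4 measuring 1.36 Å at the transition state. The forecast of 1.40 Å for B4-H4 was 0.04 Å too long, which counts as a hit. The carbon end of the same hydrogen has H4-C5 measuring 1.40 Å.

Now we cross the board to the proton. On the nitrogen side the path opens with H3-N3 measuring 1.04 Å at the reactant end of the path. Moving on, the optimised structure has H3-N3 measuring 1.17 Å at the transition state and H3-O7 measuring 1.32 Å. The forecast of 1.55 Å for H3-O7 was 0.23 Å too long.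

Lengths alone leave two questions open on our board: how much charge has passed between the partners, and how far each bond has come. By bond order is meant the Wiberg bond order in the IAO basis, by charge the IAO charge, at B3LYP-D3(BJ)/def2-SVP. We begin with the frontier orbitals of the two partners. The gap from the HOMO of partner A to the LUMO of partner B at B3LYP-D3(BJ)/def2-SVP, 5.4 eV, is smaller than the gap from the HOMO of partner B to the LUMO of partner A at B3LYP-D3(BJ)/def2-SVP, 7.3 eV. Turning to the charge itself, partner A has given up 0.25 e of charge at the transition state, and partner B has taken up 0.25 e of charge at the transition state.

Let us take the bonds in pairs, one pair for each travelling hydrogen. For H4, B4-H4 stands at 47% of its change in bond order at the transition state, and H4-C5 stands at 44% of its change in bond order. B4-H4 and H4-C5 are about equally far along at the transition state. For H3, H3-O7 stands at 33% of its change in bond order at the transition state, and H3-N3 stands at 32% of its change in bond order. At the transition state, H3-O7 and H3-N3 are about equally far along. On average the four forming and breaking bonds stand at 39% of their change in bond order at the transition state. The blind forecast that the transition state would be central does not hold: this is an early transition state.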